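Two bonds change in the reaction as drawn, `Clc1cc(S(=O)(=O)N[C@H](CCn2ccn[c:4]2[Cl:9])C(N2CCC(CC2)C)=O)cc(c1N)Cl.[NH2:3]CCC>>O=S(c1cc(Cl)c(c(c1)Cl)N)(N[C@H](CCn1[c:4]([NH2+:3]CCC)ncc1)C(=O)N1CCC(CC1)C)=O.[Cl-:9]`: C4-N3 forms and C4-Cl9 breaks. The change drawn is an attack by a neutral amine on a chlorine-bearing heteroaryl carbon. The substrate carries a five-membered ring with two nitrogens. C4 sits between those two nitrogens and bears Cl9. The propylamine brings N3. In the product N3 is bonded to C4 and bears a formal positive charge, and Cl9 stands apart as chloride.

How high is the barrier of this step? To which kind of energy does its number belong, and from where is it counted? Does one saddle point carry one number?

Throughout, gas-phase electronic energy is meant, counted from the isolated molecules, where nothing else is named. The source of both geometries and energies is OrbMol v2 (a neural network potential). As a first number, the calculation shows a 27.7 kcal/mol barrier above the isolated molecules, in electronic energy. One starting conformer underlies the barrier.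

The next question concerns the kind of energy. The free energy here comes with a treatment of low modes after Grimme. In that treatment the entropy of each vibration lies between that of a harmonic oscillator and that of a free rotor, the softer the vibration the closer to the rotor, while zero-point energy and enthalpy stay harmonic. In free energy (1 atm, 298 K, low modes treated after Grimme), the barrier from the separate molecules lies 15.7 kcal/mol higher than in electronic energy. The saddle point now carries a 43.4 kcal/mol barrier above the separated molecules, in free energy.

The zero of the count is a separate matter. Two partners can be counted from the molecules apart or from the pair that they form. What does the second choice do to the number? The calculation also holds a 33.1 kcal/mol barrier above the complex of the two partners, in electronic energy. The electronic barrier is 5.4 kcal/mol higher from the complex of both partners than from the isolated molecules. The free-energy counterpart is a 35.7 kcal/mol barrier above the two partners' complex, in free energy.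

The step has a reaction energy that comes to -28.0 kcal/mol between the path's two minima, with the products still together as an ion pair (a count that starts at the reactant complex), in electronic energy. The potential was trained to match ωB97M-V/def2-TZVPD. To agree with DFT on steps of this kind, the energy of the saddle point was lowered by three tenths of a kcal/mol. A hydrogen bond that is not drawn joins a hydrogen on nitrogen of the propylamine to a carbonyl oxygen of the substrate at the end. Not drawn is a hydrogen bond at the transition state, from a hydrogen on nitrogen of the propylamine to a carbonyl oxygen of the substrate.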